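`[CH:8]#[N+:3][NH-:9].CCOC(=O)[C:4]#[CH:5]`

Let us start with the bonds. Two new bonds are needed, C8-C4 and N9-C5, and nothing has to break outright. You have `[CH:8]#[N+:3][NH-:9]`, a chain of three heavy atoms, C8, N3 and N9, with a formal plus on N3 and a formal minus on N9. Its partner is the alkyne `CCOC(=O)[C:4]#[CH:5]`, where C4 bears the ester group and C5 bears a hydrogen. Join the chain's two ends to the two alkyne carbons and a ring closes: `CCOC(=O)[c:4]1[cH:8][n:3][nH:9][cH:5]1`, with the ester group on C4. At the saddle point the reacting atoms form a ring of five atoms.

What do you want to know next? How high is the barrier, and what is the reaction energy? Before any energy you need the convention, and here it is: the level is B3LYP-D3(BJ)/def2-SVP in the gas phase and the energies are given in electronic energy, unless something else is named; a barrier is counted from the separated molecules. All geometries, the saddle point and the minima on both sides, come from that level; every other level named below is a single point on them.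

For the geometry's own level the calculation finds a barrier in electronic energy above the separated molecules at B3LYP-D3(BJ)/def2-SVP in the gas phase that comes to 2.7 kcal/mol. The product side comes with a -118.5 kcal/mol reaction energy in electronic energy between the separate, relaxed molecules of the two sides at B3LYP-D3(BJ)/def2-SVP in the gas phase.

What does the dispersion term do here? You can read it directly: at B3LYP-D3(BJ)/def2-SVP, in electronic energy, the D3(BJ) dispersion term lowers the barrier, counted from the separated molecules, by 4.7 kcal/mol. With that term left out you get a barrier in electronic energy above the separated molecules at B3LYP/def2-SVP//B3LYP-D3(BJ)/def2-SVP in the gas phase that comes to 7.5 kcal/mol.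

Now take the other names one after another. Next in line, the computed result is a barrier in electronic energy above the separated molecules at M06-2X/6-31G(d)//B3LYP-D3(BJ)/def2-SVP in the gas phase that comes to 3.3 kcal/mol. Which way is the shift? Set against B3LYP-D3(BJ)/def2-SVP, M06-2X/6-31G(d)//B3LYP-D3(BJ)/def2-SVP moves the barrier, counted from the separated molecules, by 0.5 kcal/mol, which counts as about the same, both in electronic energy in the gas phase. The reaction energy belonging to it is a -125.2 kcal/mol reaction energy in electronic energy between the separate, relaxed molecules of the two sides at M06-2X/6-31G(d)//B3LYP-D3(BJ)/def2-SVP in the gas phase.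

Then comes a barrier in electronic energy above the separated molecules at ωB97X-D/def2-SVP//B3LYP-D3(BJ)/def2-SVP in the gas phase that comes to 5.1 kcal/mol. And the shift? Set against B3LYP-D3(BJ)/def2-SVP, ωB97X-D/def2-SVP//B3LYP-D3(BJ)/def2-SVP raises the barrier, counted from the separated molecules, by 2.3 kcal/mol, both in electronic energy in the gas phase. Here the two sides are linked by a -127.3 kcal/mol reaction energy in electronic energy between the separate, relaxed molecules of the two sides at ωB97X-D/def2-SVP//B3LYP-D3(BJ)/def2-SVP in the gas phase.

One level remains, and it also brings another basis set. On the same structures you find a barrier in electronic energy above the separated molecules at ωB97M-V/def2-TZVP//B3LYP-D3(BJ)/def2-SVP in the gas phase that comes to 5.1 kcal/mol. Beside it stands a -119.7 kcal/mol reaction energy in electronic energy between the separate, relaxed molecules of the two sides at ωB97M-V/def2-TZVP//B3LYP-D3(BJ)/def2-SVP in the gas phase. As for the shift, set against B3LYP-D3(BJ)/def2-SVP, ωB97M-V/def2-TZVP//B3LYP-D3(BJ)/def2-SVP raises the barrier, counted from the separated molecules, by 2.3 kcal/mol, both in electronic energy in the gas phase.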